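Bonds to make and break, labels as drawn: `FC(F)[C:5]#[N+:3][S-:7].CO[C@H](C)[CH:6]=[O:2]>>CO[C@H](C)[C@H:6]1[C:5](C(F)F)=[N:3][S:7][O:2]1`.

The step drawn here, read from left to right, is a 1,3-dipolar cycloaddition of a nitrile sulfide to a carbonyl group. This way round is one of two ways in which these two partners could add; calculation alone does not settle which way such partners take in an experiment.

On the left stand two separate molecules. One is the nitrile sulfide `FC(F)[C:5]#[N+:3][S-:7]`, where C5 is triple-bonded to N3, N3 carries a formal plus charge and S7 a formal minus charge. A difluoromethyl group sits on C5. The other is the aldehyde `CO[C@H](C)[CH:6]=[O:2]`, with C6 as the carbonyl carbon and O2 as the carbonyl oxygen. C6 bears its hydrogen and a methoxyethyl side chain, whose stereocentre is drawn with a defined configuration.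

On the right stands one molecule, `CO[C@H](C)[C@H:6]1[C:5](C(F)F)=[N:3][S:7][O:2]1`, a neutral five-membered ring made of C5, C6, O2, S7 and N3. Two new bonds have to appear. C5-C6 forms between the nitrile carbon and the carbonyl carbon. S7-O2 forms between the sulfur end of the nitrile sulfide and the carbonyl oxygen. No bond is lost outright in the drawing: the changes in the old bonds are changes of order. C5-N3, triple on the left, is a double bond on the right. C6-O2 drops to a single bond. The formal charges on N3 and S7 are gone from the drawing. C6, flat carbonyl carbon no longer, is a new stereocentre in the ring, drawn with a defined configuration of its own.

In this class two molecules become one; for both reaction energies the reactant side's energy is taken off the product side's: a difference between the separate, relaxed molecules of the two sides; geometries, harmonic frequencies and energies are all computed at B3LYP-D3(BJ)/def2-SVP in the gas phase; 298.15 K, every species an ideal gas at 1 atm. This step has an electronic reaction energy of -26.6 kcal/mol; in free energy it stands at -8.3 kcal/mol: a correction of +18.3 kcal/mol. +15.8 kcal/mol is the entropy term by itself: two freely moving molecules have become one, which trades translation and rotation for vibration; zero-point energy and thermal enthalpy make up the other +2.5 kcal/mol of the correction. Taking every class together, over 22,021 computed steps in which two molecules become one, none larger than 28 non-hydrogen atoms, the corrections have their median at +18.1 kcal/mol; +16.1 kcal/mol to +19.7 kcal/mol holds four in five; for a step whose class is not counted, that gives: electronic reaction energy plus 18.1 kcal/mol, margin 2.0 kcal/mol. The margin is too narrow for some kinds of joining, though, whose correction is only about 15 kcal/mol. The 63 steps counted for this class have their median correction at +17.1 kcal/mol, and four in five of the corrections lie between +15.7 kcal/mol and +18.1 kcal/mol; this step's own correction lies over that range. With the class known, add 17.1 kcal/mol to a further step's electronic reaction energy to get the one in free energy, with a margin of 1.4 kcal/mol, as far as that range reaches from the median; what the margin covers is the correction's spread, not the error of a reaction energy. On this step the coarser rule gives -8.5 kcal/mol against -8.3 kcal/mol computed: 0.2 kcal/mol apart, inside the coarser rule's margin of 2.0 kcal/mol. Worked with the class's median, -26.6 kcal/mol plus 17.1 kcal/mol comes to -9.5 kcal/mol, 1.2 kcal/mol from the computed -8.3 kcal/mol, inside the class's margin of 1.4 kcal/mol; the nearer estimate is the coarser one; since the class's margin is the longer side of the class's range, a step beyond the end nearer the median can still lie inside that margin. This step's electronic reaction energy is better taken from ωB97M-V/def2-TZVP, which on the same geometries gives -37.1 kcal/mol.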